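What happens to the barrier of this rearrangement when the tert-butyl group on the ring is replaced by a formyl group?

That swap is the single change between the two structures: `CC(=S)Oc1cccc(C(C)(C)C)c1` carries a tert-butyl group and `CC(=S)Oc1cccc(C=O)c1` carries a formyl group at the same ring position. Everything else in the two molecules is identical. Take the tert-butyl member as drawn, with its reacting atoms labelled: `CC(C)(C)c1ccc[c:9]([O:6][C:8](C)=[S:7])c1>>CC(C)(C)c1ccc[c:9]([S:7][C:8](C)=[O:6])c1`. The aryl ring moves from O6 to S7: C9-S7 forms and C9-O6 breaks. In the same step O6-C8 rises to a double bond and C8-S7 drops to a single bond. The group that was swapped is on none of these atoms. It stands on a ring carbon that gains and loses no bond, and one ring carbon separates that position from C9.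

Two questions are open, then. Does a group placed there touch the barrier at all? And what do the reacting atoms look like at the transition state in each member?

Start with the barrier. Unless something else is named, an energy here is an electronic energy at ωB97M-V/def2-TZVP on geometries from B3LYP-D3(BJ)/def2-SVP in the gas phase and a barrier is counted from the reactant at its lowest located minimum. For this pair, going from the tert-butyl member to the formyl member lowers the barrier in electronic energy above the reactant at its lowest located minimum at ωB97M-V/def2-TZVP//B3LYP-D3(BJ)/def2-SVP in the gas phase by 1.2 kcal/mol, from 44.2 kcal/mol to 43.0 kcal/mol.

Now the transition states. Bond orders are Wiberg bond orders in the IAO basis and charges are IAO charges, at B3LYP-D3(BJ)/def2-SVP. The change sits on the ring. The bonds to ask about are therefore the two at C9. How do C9-O6 and C9-S7 stand against each other? C9-O6 and C9-S7 are about equally far along at the transition state of the tert-butyl member. And how do the two members compare on these bonds and on the atoms they join? The two members are about the same in the share of its change in bond order that C9-S7 has made, the share of its change in bond order that C9-O6 has made, the charge on C9 and the charge on O6, all at the transition state. Where does the saddle point lie on the path? The transition state is central in both members.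

Look next at S7, the atom that takes up the ring. The charge on S7 at the transition state of the formyl member, -0.03 e, is more positive than that at the transition state of the tert-butyl member, -0.06 e.

Where does the step end? The reaction energy in electronic energy between the reactant and the product, each at its lowest located minimum at ωB97M-V/def2-TZVP//B3LYP-D3(BJ)/def2-SVP in the gas phase for the tert-butyl member, -11.9 kcal/mol, and that for the formyl member, -12.2 kcal/mol, are about the same.

Finally, one more look at the barrier: the barrier in electronic energy above the reactant at its lowest located minimum at B3LYP-D3(BJ)/def2-SVP in the gas phase for the tert-butyl member, 42.2 kcal/mol, is higher than that for the formyl member, 40.9 kcal/mol.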